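I start from the drawing: `N#C[C:9]#[N+:6][O-:4].CC[C:1](C)=[S:7]>>CC[C@@:1]1(C)[O:4][N:6]=[C:9](C#N)[S:7]1`. Partner A is `N#C[C:9]#[N+:6][O-:4]`, which bears O4, N6 and C9, and partner B is `CC[C:1](C)=[S:7]`, which bears C1 and S7. C9 carries a cyano group. C1 carries a methyl group and an ethyl group, and it is doubly bonded to S7. O4 sits on N6. O4 holds the formal negative charge and N6 the formal positive one. As drawn, from left to right, this step is a 1,3-dipolar cycloaddition of a nitrile oxide to a thiocarbonyl group.

Now I work out what has to change. Two bonds form: C9-S7 and O4-C1. S7-C1 drops to a single bond. C9-N6 is drawn triple on the left and double on the right. The product has a ring of five atoms. That leaves me with questions. Does an intermediate lie between the two ends? Which new bond moves first? Which partner gives electrons? What does the bending of each partner cost? How high is the barrier, and where does the step end?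

I take the intermediate question now. The path runs in one stage. I go straight to the saddle point. It has a single imaginary frequency of 301i cm-1 and lengths of 2.42 Å for C9-S7 and 2.51 Å for O4-C1 at the transition state. The ring closes at the product end of the path, with C9-S7 measuring 1.77 Å at the product end of the path and O4-C1 measuring 1.45 Å.

Lengths alone leave me short of a measure of progress, and I need one. The charges are IAO charges and the bond orders are of Wiberg's kind, in the IAO basis, at B3LYP-D3(BJ)/def2-SVP. How far has each new bond come? C9-S7 has made 27% of its change in bond order at the transition state, and O4-C1 has made 17% of its change in bond order. Which one moves first? Along the path C9-S7 changes before O4-C1. And where on the path does the saddle point lie? This is an early transition state. I check the old bonds too. The saddle point has a bond order of 1.61 for S7-C1 at the transition state, a bond order of 2.01 for C9-N6 and a bond order of 1.46 for N6-O4.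

Now the electrons. Which way do they go? Partner B has given up 0.11 e of charge at the transition state, and partner A has taken up 0.11 e of charge at the transition state.

I turn to energies. The level is ωB97M-V/def2-TZVP//B3LYP-D3(BJ)/def2-SVP in the gas phase, the energies are given in free energy (harmonic, 1 atm) and a barrier is counted from the complex of the two partners, unless something else is named. What does it cost to bend each partner into shape, and what comes back from their contact? The 15.2 kcal/mol of electronic energy to distort partner A, the 2.5 kcal/mol of electronic energy to distort partner B and the electronic interaction energy of -14.5 kcal/mol between them add up to the barrier of 3.2 kcal/mol in electronic energy above the separated molecules at B3LYP-D3(BJ)/def2-SVP in the gas phase.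

How high is the barrier above the complex? The calculation gives a 12.7 kcal/mol barrier in free energy (harmonic, 1 atm) above the complex of the two partners at ωB97M-V/def2-TZVP//B3LYP-D3(BJ)/def2-SVP in the gas phase. Where does the step end? I close the path with a -38.4 kcal/mol reaction energy in free energy (harmonic, 1 atm) between the minima at the two ends of the path at ωB97M-V/def2-TZVP//B3LYP-D3(BJ)/def2-SVP in the gas phase.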